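Notes to self on the ring closure of `[CH2:5]=[CH:4]/[CH:9]=[CH:6]\[C:1](=[O:2])c1ccco1` to `[CH:9]1=[CH:4][CH2:5][O:2][C:1](c2ccco2)=[CH:6]1`. Start from the drawing. C1 is the ketone carbon: it carries O2, a furan ring and the chain carbon C6. The chain runs on through C9 and C4 to the unsubstituted methylene end C5, with the cis arrangement drawn at the middle alkene. The only new bond is C5-O2, which forms and closes a six-membered ring containing the oxygen. Everything else is a reshuffle of drawn double bonds. C6-C1 rises to a double bond and C4-C9 rises to a double bond. C1-O2 drops to a single bond, C9-C6 drops to a single bond, and C5-C4 drops to a single bond. No bond breaks outright.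

The forecaster reasoned that the reactant would rest in an extended arrangement and would have to pay for coiling up before O2 can reach C5. It thought that an oxygen terminus should make the closure itself easier than in an all-carbon triene. The forecaster judged that the furan ring would stabilise the ketone and should push the climb up somewhat. For the energy balance, the forecaster argued that the trade of double bonds should come close to even, and it thought that the furan ring on the new enol ether would tip it slightly toward the product.

Convention for what comes next: the level is ωB97M-V/def2-TZVP//B3LYP-D3(BJ)/def2-SVP in the gas phase and the energies are given in electronic energy, unless something else is named; a barrier is counted from the reactant at its lowest located minimum. For this saddle point the calculation gives a 22.4 kcal/mol barrier in electronic energy above the reactant at its lowest located minimum at ωB97M-V/def2-TZVP//B3LYP-D3(BJ)/def2-SVP in the gas phase. The blind forecast of 24.0 kcal/mol for the barrier in electronic energy above the reactant at its lowest located minimum at ωB97M-V/def2-TZVP//B3LYP-D3(BJ)/def2-SVP in the gas phase was 1.6 kcal/mol too high, which counts as a hit. Across the step it finds a reaction energy of -2.0 kcal/mol in electronic energy between the separate, relaxed molecules of the two sides at ωB97M-V/def2-TZVP//B3LYP-D3(BJ)/def2-SVP in the gas phase. On the energy balance, the blind forecast of -3.0 kcal/mol for the reaction energy in electronic energy between the separate, relaxed molecules of the two sides at ωB97M-V/def2-TZVP//B3LYP-D3(BJ)/def2-SVP in the gas phase was 1.0 kcal/mol too low, which counts as a hit.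

Now the same saddle point quoted with other functionals: keeping the structures of the saddle point and of the minima on both sides as B3LYP-D3(BJ)/def2-SVP gave them, the barrier in electronic energy above the reactant at its lowest located minimum in the gas phase is 21.6 kcal/mol at B3LYP-D3(BJ)/def2-SVP, 21.5 kcal/mol at B3LYP-D3(BJ)/6-31G(d), 23.4 kcal/mol at M06-2X/def2-TZVP, 23.0 kcal/mol at ωB97X-D/def2-SVP and 22.4 kcal/mol at ωB97M-V/def2-TZVP. Shifts against the geometry's own level come one by one. In electronic energy in the gas phase, the change from B3LYP-D3(BJ)/def2-SVP to B3LYP-D3(BJ)/6-31G(d)//B3LYP-D3(BJ)/def2-SVP moves the barrier, counted from the reactant at its lowest located minimum, by 0.1 kcal/mol, which counts as about the same. In electronic energy in the gas phase, the change from B3LYP-D3(BJ)/def2-SVP to ωB97X-D/def2-SVP//B3LYP-D3(BJ)/def2-SVP raises the barrier, counted from the reactant at its lowest located minimum, by 1.4 kcal/mol. In electronic energy in the gas phase, the change from B3LYP-D3(BJ)/def2-SVP to M06-2X/def2-TZVP//B3LYP-D3(BJ)/def2-SVP raises the barrier, counted from the reactant at its lowest located minimum, by 1.8 kcal/mol.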